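`CC(=O)[C:3]1=[CH:2][C@H:6](c2ccccc2)[O:4][C:9](=O)[CH2:5]1`

The ring of the reactant holds six atoms: C3, C2, C6, O4, C9 and C5. C6 carries a phenyl group and one hydrogen and is bonded to the ring oxygen O4. O4 is joined to C9, the carbonyl carbon of the ring ester. C9 is joined to the methylene carbon C5, and C5 to C3, which bears an acetyl group and is double-bonded to C2.

The reaction as drawn is `CC(=O)[C:3]1=[CH:2][C@H:6](c2ccccc2)[O:4][C:9](=O)[CH2:5]1>>CC(=O)[C:3](/[CH:2]=[CH:6]/c1ccccc1)=[CH2:5].O=[C:9]=[O:4]`. Reading the two sides against each other, C5-C9 and C6-O4 break, so two bonds of the ring are lost and C9 leaves with its two oxygens as carbon dioxide. C5-C3 and C2-C6 rise to double bonds, O4-C9 rises to a double bond, and C3-C2 drops to a single bond. The phenyl group stays on C6 and the acetyl group on C3, now in an open chain with C5 as a methylene end, and the stereocentre at C6 is gone.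

The step drawn here, read from left to right, is a retro-hetero-Diels-Alder loss of carbon dioxide from a 3,6-dihydro-2-pyranone to a diene.

The saddle point of this step and the minima on both sides were optimised at B3LYP-D3(BJ)/def2-SVP in the gas phase, and every other level in this account is a single point on those geometries. How high does the saddle point lie above the reactant, with its two ring bonds still whole? What happens to that height when the basis set alone is exchanged, and what happens when a level built on another functional is used? And on which side of zero does the reaction energy lie at each level?

What follows is electronic energy at B3LYP-D3(BJ)/def2-SVP in the gas phase wherever nothing else is named, with each barrier counted from the reactant at its lowest located minimum. One change touches the basis set alone, and going from B3LYP-D3(BJ)/def2-SVP to B3LYP-D3(BJ)/6-31G(d)//B3LYP-D3(BJ)/def2-SVP, in electronic energy in the gas phase, lowers the barrier, counted from the reactant at its lowest located minimum, by 1.3 kcal/mol. A second change again touches the basis set alone, and going from B3LYP-D3(BJ)/def2-SVP to B3LYP-D3(BJ)/def2-TZVP//B3LYP-D3(BJ)/def2-SVP, in electronic energy in the gas phase, lowers the barrier, counted from the reactant at its lowest located minimum, by 3.1 kcal/mol. With functional and basis set both replaced, going from B3LYP-D3(BJ)/def2-SVP to M06-2X/6-311+G(d,p)//B3LYP-D3(BJ)/def2-SVP, in electronic energy in the gas phase, raises the barrier, counted from the reactant at its lowest located minimum, by 8.5 kcal/mol. The last level also replaces both, and going from B3LYP-D3(BJ)/def2-SVP to ωB97M-V/def2-TZVP//B3LYP-D3(BJ)/def2-SVP, in electronic energy in the gas phase, raises the barrier, counted from the reactant at its lowest located minimum, by 7.9 kcal/mol.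

What, then, are the barriers themselves? On the geometries optimised at B3LYP-D3(BJ)/def2-SVP, the saddle point's and those of the minima on both sides, the barrier in electronic energy above the reactant at its lowest located minimum in the gas phase comes to 31.3 kcal/mol at B3LYP-D3(BJ)/def2-SVP, 30.0 kcal/mol at B3LYP-D3(BJ)/6-31G(d), 28.2 kcal/mol at B3LYP-D3(BJ)/def2-TZVP, 39.8 kcal/mol at M06-2X/6-311+G(d,p) and 39.1 kcal/mol at ωB97M-V/def2-TZVP.

The two sides of the step remain to be set against each other. For the loss of carbon dioxide, the calculation gives a reaction energy of 0.9 kcal/mol in electronic energy between the separate, relaxed molecules of the two sides at B3LYP-D3(BJ)/def2-SVP in the gas phase. The two single points with the same functional give a reaction energy of 1.9 kcal/mol in electronic energy between the separate, relaxed molecules of the two sides at B3LYP-D3(BJ)/6-31G(d)//B3LYP-D3(BJ)/def2-SVP in the gas phase and a reaction energy of -4.9 kcal/mol in electronic energy between the separate, relaxed molecules of the two sides at B3LYP-D3(BJ)/def2-TZVP//B3LYP-D3(BJ)/def2-SVP in the gas phase. The two remaining levels give a reaction energy of 2.6 kcal/mol in electronic energy between the separate, relaxed molecules of the two sides at M06-2X/6-311+G(d,p)//B3LYP-D3(BJ)/def2-SVP in the gas phase and a reaction energy of 3.0 kcal/mol in electronic energy between the separate, relaxed molecules of the two sides at ωB97M-V/def2-TZVP//B3LYP-D3(BJ)/def2-SVP in the gas phase.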